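`CC(C)=CCc1c2oc(C(C)C)cc(=O)c2c(O)c[c:6]1[O-:9].[CH3:1][Cl:7]`

What sits around the reacting atoms? O9 carries the formal negative charge and stands on ring carbon C6. One ring neighbour of C6 bears a five-carbon alkenyl chain, the other a hydrogen, and a hydroxyl group stands one position beyond that hydrogen. This benzene ring is fused to a six-membered ring that holds a ring oxygen, a carbonyl group and an isopropyl group. C1, in the chloromethane, bears three hydrogens and Cl7. The reaction as drawn is `CC(C)=CCc1c2oc(C(C)C)cc(=O)c2c(O)c[c:6]1[O-:9].[CH3:1][Cl:7]>>CC(C)=CCc1c2oc(C(C)C)cc(=O)c2c(O)c[c:6]1[O:9][CH3:1].[Cl-:7]`.

Which bonds change? O9-C1 forms and C1-Cl7 breaks. The step drawn here, read from left to right, is a displacement of halide from an alkyl halide by an aryloxide.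

What should the structures lead one to expect? The forecaster reasoned that the charge on O9 would spread into the ring and onto the ring carbonyl, and that O9 would then be a weak nucleophile. It reasoned that breaking C1-Cl7 should cost more here than for simple phenoxide, since the delocalised charge would have to localise on O9. The forecaster thought the anion so stabilised that the transition state should be fairly late. It expected C1-Cl7 to be stretched beyond its normal length and O9-C1 to stay longer than in the product ether.

How long are the two bonds at the transition state? The optimised structure has lengths of 1.96 Å for O9-C1 and 2.27 Å for C1-Cl7 at the transition state. The structures on either side give the comparison, with a C1-Cl7 distance of 1.80 Å at the reactant end of the path and an O9-C1 distance of 1.45 Å at the product end of the path. The blind forecast of 1.91 Å for O9-C1 at the transition state proved 0.05 Å too short, which counts as a hit. The forecast of 2.20 Å for C1-Cl7 proved 0.07 Å too short, which counts as a hit.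

Which partner gives electrons, and what do the two contacts carry? By bond order is meant the Wiberg bond order from GFN2-xTB, by charge the GFN2-xTB charge, on the potential's geometries. The saddle point shows a bond order of 0.40 for O9-C1 at the transition state and a bond order of 0.48 for C1-Cl7, beside a bond order of 1.35 for C6-O9. The substrate has given up charge at the transition state, and the chloromethane has taken up charge at the transition state.

How high does the step climb? Energies are given in electronic energy from OrbMol v2 in the gas phase and a barrier is counted from the complex of the two partners, unless something else is named. No DFT was run here: OrbMol v2 is a neural network potential fitted to ωB97M-V/def2-TZVPD data; only one starting conformer was followed. The calculation arrives at a barrier of 18.3 kcal/mol. The blind forecast of 21.0 kcal/mol for the barrier proved 2.7 kcal/mol too high.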